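In `Clc1ccc(/[CH:5]=[CH:8]\[CH2:6][SiH3:1])cc1>>Clc1ccc([C@@H:5]([SiH3:1])[CH:8]=[CH2:6])cc1`, the silicon atom Si1 carries three hydrogens and sits on the methylene carbon C6, and C5 carries one hydrogen and a benzene ring with a chlorine para to the point of attachment. The step drawn here, read from left to right, is a 1,3-silyl shift of an allylsilane.

What does the reactant look like along its chain? In `[SiH3:1][CH2:6]/[CH:8]=[CH:5]\c1ccc(Cl)cc1`, C5 and C8 are joined by a double bond, drawn Z. C8 carries one hydrogen and stands between C5 and C6. C6 is saturated: it has two hydrogens, a bond to C8 and a bond to Si1.

Which bonds change? The silyl group passes from one end of the three-carbon chain to the other: Si1-C5 forms and Si1-C6 breaks. Within the chain, C6-C8 rises to a double bond and C8-C5 drops to a single bond.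

What is new in the product? In `[CH2:6]=[CH:8][C@H:5]([SiH3:1])c1ccc(Cl)cc1`, C5 bears four different groups: the silyl group, the benzene ring, one hydrogen and C8. It is a stereocentre, drawn with one configuration. C6 is now a methylene end, with two hydrogens and a double bond to C8.

What stays as it was? The benzene ring and its chlorine appear on both sides, and Si1 keeps its three hydrogens. No ring forms or opens in this step. Reactant and product are neutral isomers, and neither structure carries a formal charge.

Both barriers are electronic energies in the gas phase, counted from the reactant at its lowest located minimum, on geometries from B3LYP-D3(BJ)/def2-SVP. 48.4 kcal/mol at B3LYP-D3(BJ)/def2-SVP, 48.4 kcal/mol at ωB97M-V/def2-TZVP: this step's barrier moves by 0.0 kcal/mol between the two. That move has a median of -1.5 kcal/mol in its class (138 steps computed alike) and runs from -2.7 kcal/mol to 0.0 kcal/mol in eight of ten: this step lies at the upper edge of that span. The barrier at B3LYP-D3(BJ)/def2-SVP with the class's median added came within 1.5 kcal/mol of the barrier at ωB97M-V/def2-TZVP in eight of ten or more of these steps: allow for as much on a next step of the class. For this step too the sum came within the allowance: 46.9 kcal/mol, 1.5 kcal/mol from its barrier at ωB97M-V/def2-TZVP; with nothing added the two barriers lie 0.0 kcal/mol apart; this step is itself among the 138 steps counted.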